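The forecaster could see the structures of the substrate and the chloromethane, and it could see the bonds that change. It saw no number of the calculation.

The reaction as drawn is `c1(NC(=O)Nc2ccccc2F)[c:5](c2S(=O)(=O)CCCc2cc1)[O-:7].[CH3:1][Cl:9]>>C1c2ccc(NC(=O)Nc3c(F)cccc3)[c:5]([O:7][CH3:1])c2S(=O)(CC1)=O.[Cl-:9]`.

As drawn, the step is a displacement of halide from an alkyl halide by an aryloxide.

In the substrate, O7 bears the negative charge and stands on the ring carbon C5. The sulfonyl group and the urea nitrogen stand on the ring carbons to either side of C5. In the product, O7 bears the methyl carbon C1 and chloride has left. The new bond O7-C1 forms and C1-Cl9 breaks.

How high should the barrier be? The forecaster judged this anion much less eager than a bare alkoxide. The forecaster reasoned that the charge on the oxygen was spread into the ring. It expected the sulfonyl group to pull further density away. It argued that a contact from the neighbouring urea hydrogen to the oxygen would have to loosen in part. The stabilised anion should therefore raise the barrier clearly above that of plain phenoxide.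

How long should the two changing bonds be at the saddle point? The forecaster reasoned from the stabilised anion to a saddle point with both bonds clearly changed. The larger chloride should show the longer distance of the two, and the oxygen should stand fairly close to the carbon.

Now the calculation.

A neural network potential named OrbMol v2 produced both energies and geometries.

Gas-phase electronic energy is meant, measured from the complex of the two partners, except where stated.

For the step as drawn, the calculation arrives at a barrier of 23.1 kcal/mol. The path started from a single initial conformer.

The blind forecast of 23.0 kcal/mol for the barrier turned out 0.1 kcal/mol too low.

Next, the bonding at the saddle point. GFN2-xTB gave both the charges and the Wiberg bond orders. The optimised structure shows an O7-C1 bond order of 0.48 at the saddle and a C1-Cl9 bond order of 0.37. The ring bond to the oxygen stands at a C5-O7 bond order of 1.23. Its three reacting atoms give an angle O7-C1-Cl9 of 175° in the transition structure. As for the two partners, the substrate has given up charge at the saddle point, and the chloromethane has taken up charge at the saddle point.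

What of the lengths? For the bond that forms, the computed structures give an O7-C1 separation of 1.44 Å at the end of the path and O7-C1 measuring 1.87 Å at the saddle.

The guess of 1.93 Å for O7-C1 proved 0.06 Å too long.

On the chlorine side, the calculation returns a C1-Cl9 separation of 1.80 Å at the reactant end and C1-Cl9 measuring 2.40 Å in the transition state.

The forecast of 2.21 Å for C1-Cl9 was 0.19 Å too short. The potential aims to copy ωB97M-V in def2-TZVPD.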